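What does it take, bond by bond, to join this nitro-bearing diene and this nitroso compound into one ring, and how high is the barrier on the way there?

Two bonds have to be made in `O=[N+]([O-])/[CH:4]=[CH:1]/[CH:2]=[CH2:7].C[N:5]=[O:6]>>C[N:5]1[C@@H:4]([N+](=O)[O-])[CH:1]=[CH:2][CH2:7][O:6]1`: C4-N5 and C7-O6. The step drawn here, read from left to right, is a hetero-Diels-Alder reaction of a diene with a heterodienophile.

Let us take the two molecules one at a time. The diene, `[CH2:7]=[CH:2]/[CH:1]=[CH:4]/[N+](=O)[O-]`, is a chain of four carbons in the order C4, C1, C2, C7, with double bonds at C4-C1 and C2-C7 and a single bond at C1-C2 between them. The nitro group and C2 are drawn trans across C4-C1. C4 carries the nitro group and one hydrogen, C1 and C2 carry one hydrogen each, and C7 is a methylene end. The nitro group is drawn with a positive nitrogen and a negative oxygen, and none of its bonds is among those that change.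

The partner, `C[N:5]=[O:6]`, is nitrosomethane. N5 carries the methyl group and is double-bonded to O6.

The two ends of the chain go to the two atoms of the partner: the nitro-bearing carbon C4 to the nitrogen N5, and the methylene end C7 to the oxygen O6. C4-C1 drops to a single bond. C2-C7 drops to a single bond. N5-O6 drops to a single bond, and it stays in place as that single bond. C1-C2 rises to a double bond. All of this belongs to the same step.

The product is new in its six-membered ring, which holds nitrogen and oxygen as neighbours. C4 is now a stereocentre bearing the nitro group, one hydrogen, N5 and C1, and N5 bears the methyl group, C4 and O6.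

At the saddle point the reacting atoms form a ring of six atoms, and the transition state is exo.

On geometries from B3LYP-D3(BJ)/def2-SVP throughout: electronic energies in the gas phase, with barriers from the separated molecules. At B3LYP/def2-SVP this step's barrier is 18.2 kcal/mol, at B3LYP-D3(BJ)/def2-SVP 11.1 kcal/mol: a move by -7.1 kcal/mol. Its class, 638 steps computed alike, has a median of -7.2 kcal/mol for that change, with eight of ten from -8.9 kcal/mol to -6.0 kcal/mol: this step lies inside that span. For a next step of this class computed alike: add the class's median to the barrier at B3LYP/def2-SVP and allow for 1.7 kcal/mol: so near the sum came to the barrier at B3LYP-D3(BJ)/def2-SVP in eight of ten or more of these steps. Held against this step: the sum, 11.0 kcal/mol, lies 0.1 kcal/mol from the barrier at B3LYP-D3(BJ)/def2-SVP, 11.1 kcal/mol: inside the allowance. With the geometries unchanged, a better level, ωB97M-V/def2-TZVP, gives this step a barrier of 20.9 kcal/mol.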